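What does this step do to its atoms, and what margin belongs on a further step of its class? The structures in `FC(F)(F)[C:4](=[NH:7])[O:3][CH2:6]/[CH:2]=[CH:5]\c1ccc(Cl)cc1>>FC(F)(F)[C:4]([NH:7][C@@H:5](c1ccc(Cl)cc1)[CH:2]=[CH2:6])=[O:3]` put a trifluoromethyl group on C4 and a para-chlorophenyl ring on C5. As drawn, from left to right, this step is a [3,3]-sigmatropic rearrangement of an allylic imidate to an amide (the Overman type).

The reactant `[NH:7]=[C:4]([O:3][CH2:6]/[CH:2]=[CH:5]\c1ccc(Cl)cc1)C(F)(F)F` is an allylic imidate. Its C4 bears a double bond to N7, which carries one hydrogen, and a single bond to O3, and O3 is joined to the methylene carbon C6. From C6 the chain runs on to C2, and C2 is double-bonded to C5, which carries one hydrogen. Across that double bond, C6 and the aryl ring are drawn cis. The product `[CH2:6]=[CH:2][C@@H:5]([NH:7][C:4](=[O:3])C(F)(F)F)c1ccc(Cl)cc1` is an amide. Its C4 bears a double bond to O3 and a single bond to N7, and N7 is joined to C5. This C5 is a stereocentre, drawn in one configuration, and it carries the aryl ring, one hydrogen and a vinyl group made of C2 and the methylene end C6.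

New on the product side is N7-C5, the bond that forms between the nitrogen and the aryl-bearing carbon. Gone is O3-C6, which breaks and leaves the oxygen bonded to C4 alone. C4-O3 rises to a double bond. N7-C4 drops to a single bond. In the carbon chain, C6-C2 rises to a double bond. C2-C5 drops to a single bond.

Only the level of the energy changes: the geometries are those of B3LYP-D3(BJ)/def2-SVP; electronic energies in the gas phase are used throughout; a reaction energy is the difference between the reactant and the product, each at its lowest located minimum. This step's reaction energy reads -15.7 kcal/mol at B3LYP-D3(BJ)/def2-SVP and -14.8 kcal/mol at B3LYP-D3(BJ)/def2-TZVP: the reaction energy shifts by +0.9 kcal/mol. Among the 279 steps counted for this class, the median shift is +1.6 kcal/mol, with eight of ten between +0.6 kcal/mol and +2.5 kcal/mol; among those counted, this step lies inside that span. On a further step of the class, its reaction energy at B3LYP-D3(BJ)/def2-SVP plus 1.6 kcal/mol stands for the one at B3LYP-D3(BJ)/def2-TZVP; the margin is 1.0 kcal/mol, as far as that span reaches from the median; the margin is on the shift between the two levels alone, not on how accurate either level is. This step by the rule: -15.7 kcal/mol plus 1.6 kcal/mol comes to -14.1 kcal/mol; at B3LYP-D3(BJ)/def2-TZVP the calculation gives -14.8 kcal/mol; 0.7 kcal/mol apart, inside the margin.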